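Start with what the drawing of `C/[N:7]=[C:9](\N)[C@@H:3](N)[C:5]#N` shows. C3 carries a hydrogen, an amino group and the cyano group whose carbon is C5. Next to C3 stands C9, which bears an amino group of its own and is doubly bonded to N7; N7 in turn holds a methyl group. In the product `C[N:7]([C:5]#N)/[C:9](N)=[CH:3]/N` the cyano group sits on N7. Reading one drawing against the other, C3-C5 breaks and N7-C5 forms, while C9-N7 drops to a single bond and C3-C9 rises to a double bond. The cyano carbon therefore passes from one end of the chain C3, C9, N7 to the other end.

What must the arrangement at the top of the path look like? C5 has to be in touch with both C3 and N7 while C9 links these two, and in the optimised saddle point the reacting atoms form a ring of four atoms: C3, C9, N7 and C5.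

A sceptic now wants to know what a barrier means before hearing one. The convention is this: unless something else is named, an energy here is an electronic energy at B3LYP-D3(BJ)/def2-SVP in the gas phase, and a barrier is counted from the minimum at the reactant end of the path.

How high is the climb at the level where the geometries were found? For this migration the calculation gives a barrier in electronic energy above the minimum at the reactant end of the path at B3LYP-D3(BJ)/def2-SVP in the gas phase that comes to 54.2 kcal/mol. And where does the product end lie? The same geometries yield a reaction energy in electronic energy between the minima at the two ends of the path at B3LYP-D3(BJ)/def2-SVP in the gas phase that comes to 11.5 kcal/mol.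

One number at one level leaves a question open: what do other levels say of these same structures? The other levels enter as single points on the saddle point and on the minima on both sides. Take first the level that carries the same name but for its dispersion term. Here going from B3LYP-D3(BJ)/def2-SVP to B3LYP/def2-SVP//B3LYP-D3(BJ)/def2-SVP, in electronic energy in the gas phase, moves the barrier, counted from the minimum at the reactant end of the path, by 0.3 kcal/mol, which counts as about the same. For the product end, this level returns a reaction energy in electronic energy between the minima at the two ends of the path at B3LYP/def2-SVP//B3LYP-D3(BJ)/def2-SVP in the gas phase that comes to 11.6 kcal/mol.

What of the remaining level, with another name and another basis set? For the product end it has a reaction energy in electronic energy between the minima at the two ends of the path at M06-2X/def2-TZVP//B3LYP-D3(BJ)/def2-SVP in the gas phase that comes to 12.4 kcal/mol. As for the climb, going from B3LYP-D3(BJ)/def2-SVP to M06-2X/def2-TZVP//B3LYP-D3(BJ)/def2-SVP, in electronic energy in the gas phase, raises the barrier, counted from the minimum at the reactant end of the path, by 4.2 kcal/mol.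

How do the three barriers stand side by side? For the passage of C5 across the chain, on the geometries optimised at B3LYP-D3(BJ)/def2-SVP, the saddle point's and those of the minima on both sides, the barrier in electronic energy above the minimum at the reactant end of the path in the gas phase comes to 54.2 kcal/mol at B3LYP-D3(BJ)/def2-SVP, 53.9 kcal/mol at B3LYP/def2-SVP and 58.3 kcal/mol at M06-2X/def2-TZVP.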